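Notes to self on the ring closure of `C/[C:3](N)=[N:2]/O[CH:5]=[O:6]`. Two bonds have to be made: C5-N2 forms and C3-O6 forms. Nothing on the list breaks outright. As drawn, C5-O6 drops to a single bond and C3-N2 drops to a single bond. So the formyl group at the end of the chain adds across the carbon-nitrogen double bond of the same molecule, carbon to nitrogen and oxygen to carbon.

The product is `C[C@:3]1(N)[O:6][C@H:5]2O[N:2]21`. Reading it atom by atom: N2, C5 and the chain oxygen between them now close a ring of three atoms. A ring of four atoms shares its N2-C5 edge, running on through O6 and C3. The methyl and amino groups both stay on C3, which becomes a carbon with four single bonds.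

At the saddle point the reacting atoms C5, N2, C3 and O6 form a ring of four atoms. The saddle point and the minima on either side of it were optimised at B3LYP-D3(BJ)/def2-SVP; every other level below is a single point on those geometries.

Questions to keep in view when I come back to this. How high is the climb to this saddle point? How does the number move when only the level changes? What does the bicyclic product cost against the open chain?

Convention for everything that follows: unless something else is named, an energy here is an electronic energy at B3LYP-D3(BJ)/def2-SVP in the gas phase, and a barrier is counted from the minimum at the reactant end of the path.

Barriers: with the saddle point and the minima on both sides kept as optimised at B3LYP-D3(BJ)/def2-SVP, the barrier in electronic energy above the minimum at the reactant end of the path in the gas phase comes to 55.9 kcal/mol at B3LYP-D3(BJ)/def2-SVP, 57.1 kcal/mol at B3LYP/def2-SVP, 53.2 kcal/mol at M06-2X/def2-TZVP and 51.7 kcal/mol at ωB97M-V/def2-TZVP.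

Now the reaction energies, in the same order of levels. At the geometry's own level the step comes with a reaction energy of 48.4 kcal/mol in electronic energy between the minima at the two ends of the path at B3LYP-D3(BJ)/def2-SVP in the gas phase. Leaving the dispersion term out gives a reaction energy of 49.4 kcal/mol in electronic energy between the minima at the two ends of the path at B3LYP/def2-SVP//B3LYP-D3(BJ)/def2-SVP in the gas phase. Next comes a reaction energy of 40.9 kcal/mol in electronic energy between the minima at the two ends of the path at M06-2X/def2-TZVP//B3LYP-D3(BJ)/def2-SVP in the gas phase. The fourth entry is a reaction energy of 40.8 kcal/mol in electronic energy between the minima at the two ends of the path at ωB97M-V/def2-TZVP//B3LYP-D3(BJ)/def2-SVP in the gas phase.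

Then the shifts of the barrier against the geometry's own level. On the dispersion term: at B3LYP-D3(BJ)/def2-SVP, in electronic energy, the D3(BJ) dispersion term lowers the barrier, counted from the minimum at the reactant end of the path, by 1.2 kcal/mol. For the next level in the row, going from B3LYP-D3(BJ)/def2-SVP to M06-2X/def2-TZVP//B3LYP-D3(BJ)/def2-SVP, in electronic energy in the gas phase, lowers the barrier, counted from the minimum at the reactant end of the path, by 2.7 kcal/mol. And for the remaining one, going from B3LYP-D3(BJ)/def2-SVP to ωB97M-V/def2-TZVP//B3LYP-D3(BJ)/def2-SVP, in electronic energy in the gas phase, lowers the barrier, counted from the minimum at the reactant end of the path, by 4.2 kcal/mol.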